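Start with the groups around the reacting atoms in `CC(C)(C)[C:6](=[CH2:4])[CH2:5][O:7][S@@:8](C)=O>>CC(C)(C)[C:6]([CH2:4][S@:8](C)(=O)=[O:7])=[CH2:5]`. What does C6 carry? It carries a tert-butyl group and is bonded to two methylene carbons: C4, at the end of the double bond, and C5, which holds the oxygen O7. And what does the sulfur carry? S8 bears a methyl group and one doubly bound oxygen, and its single bond runs to O7, the atom that links it to C5.

As drawn, from left to right, this step is a [2,3] rearrangement of an allyl sulfinate to an allyl sulfone.

Which bonds change? Read them off the drawing: C4-S8 forms and C5-O7 breaks. The carbon chain changes as well: C4-C6 drops to a single bond and C6-C5 rises to a double bond. At the sulfur, O7-S8 rises to a double bond. What is new in the product? S8 now holds C4, its methyl group and two doubly bound oxygens, and C5 is the methylene end of the double bond. At the saddle point, the reacting atoms C4, C6, C5, O7 and S8 form a ring of five atoms.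

The two barriers told here count from the reactant at its lowest located minimum; in this class one molecule passes through the saddle point; all at B3LYP-D3(BJ)/def2-SVP in the gas phase, the geometries and harmonic frequencies too. No vibration is ever at rest; what all of them keep at absolute zero is the zero-point energy, and its change enters the barrier. This step's barrier is 35.3 kcal/mol in electronic energy and 34.1 kcal/mol with zero-point energy: a correction of -1.2 kcal/mol. 48 of this class's steps give a median correction of -1.1 kcal/mol; their middle four fifths span -1.4 kcal/mol to -0.9 kcal/mol; the step told here lies inside that range. Taking 1.1 kcal/mol off the electronic barrier of each of these steps gave the one with zero-point energy to within 0.3 kcal/mol in at least four cases in five: the margin to keep. Tried on this step: 35.3 kcal/mol with 1.1 kcal/mol taken off comes to 34.2 kcal/mol; the calculation gives 34.1 kcal/mol: 0.1 kcal/mol off, inside the margin.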